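`C[C@@H:9]1[CH:7]=[C:6](Cl)[O:5]1>>C/[CH:9]=[CH:7]/[C:6](Cl)=[O:5]`

`C[Si](C)(C)C[C:6]1=[CH:7][C@H:9](C)[O:5]1>>C[Si](C)(C)C[C:6](/[CH:7]=[CH:9]/C)=[O:5]`

Each of the two reactions drawn here, read from left to right, is a four-electron ring opening of a 2H-oxete.

Common to the chloro member and the (trimethylsilyl)methyl member is a four-membered ring of one oxygen and three carbons, with one double bond in it and a methyl group on its saturated carbon. The ring atoms run O5, C6, C7, C9 and back to O5: C6 and C7 share the double bond, C7 bears one hydrogen, and C9 bears a hydrogen and the methyl group. In both reactions O5-C9 breaks, which opens the ring, and the drawing shows no bond forming between unbonded atoms. In the same step O5-C6 rises to a double bond, C7-C9 rises to a double bond and C6-C7 drops to a single bond. The one group that differs stands on C6: a chlorine atom in the chloro member, and in the (trimethylsilyl)methyl member a (trimethylsilyl)methyl group attached through its methylene carbon. C6 is no end of the breaking bond; it is bonded directly to O5, which is one, and it is an atom of O5-C6 and C6-C7. Each product is an open chain in which the carbonyl carbon C6 is joined to an alkene, C7-C9, drawn trans, with the methyl group at C9. The chloro member gives an acid chloride, the (trimethylsilyl)methyl member a ketone that keeps its group on C6.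

Each structure is the one optimised at B3LYP-D3(BJ)/def2-SVP, whatever the level of its energy; the two barriers have the same kind of zero: the reactant at its lowest located minimum; all barriers here are electronic energies in the gas phase; two barriers that lie 1.0 kcal/mol or less apart count as too close to call. At B3LYP-D3(BJ)/def2-SVP the calculation gives 19.4 kcal/mol for the chloro member and 22.3 kcal/mol for the (trimethylsilyl)methyl member, a gap of 2.9 kcal/mol with the chloro member as the lower. The chloro member comes to a barrier of 22.3 kcal/mol at ωB97M-V/def2-TZVP, the (trimethylsilyl)methyl member to one of 25.0 kcal/mol: the chloro member has the lower barrier, by 2.7 kcal/mol. Between B3LYP-D3(BJ)/def2-SVP and ωB97M-V/def2-TZVP the two barriers move by +2.9 kcal/mol (the chloro member) and +2.7 kcal/mol (the (trimethylsilyl)methyl member); the gap between the two, counted as the (trimethylsilyl)methyl member's barrier less the chloro member's, changes from +2.9 kcal/mol to +2.7 kcal/mol, by 0.2 kcal/mol. With 368 pairs of 264 reactions of this class counted, a barrier's move has a median size of 3.5 kcal/mol, a gap's move one of 0.3 kcal/mol, and eight of ten gaps move by no more than 1.5 kcal/mol; counted over the 296 pairs whose gap is called at B3LYP-D3(BJ)/def2-SVP: the same order at ωB97M-V/def2-TZVP in 279, the other order in none, too close to call in 17; this pair is one of those counted. For a further pair of this class, the gap at ωB97M-V/def2-TZVP is usually found within 1.5 kcal/mol of the gap at B3LYP-D3(BJ)/def2-SVP; a barrier by itself moves by 3.5 kcal/mol in the median, at least twice as far as a gap (0.3 kcal/mol); these numbers are on the change of level alone, not on how true either level is. For this pair the gap's move is 0.2 kcal/mol: within the 1.5 kcal/mol that covers eight cases of ten; and the order stands: the lower barrier is the chloro member's at B3LYP-D3(BJ)/def2-SVP and at ωB97M-V/def2-TZVP.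

How often such an estimate holds was counted on some computed cases of the class; for further cases it may hold less often.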